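`N#C[C:2]#[N+:4][O-:6].O=C1CCC[CH:9]=[C:8]1F>>N#C[C:2]1=[N:4][O:6][C@H:9]2CCCC(=O)[C@@:8]12F`

`Br[C:2]#[N+:4][O-:6].O=C1CCC[CH:9]=[C:8]1F>>O=C1CCC[C@H:9]2[O:6][N:4]=[C:2](Br)[C@@:8]12F`

One class holds both reactions shown: taken from left to right as drawn, either one is a 1,3-dipolar cycloaddition of a nitrile oxide to an alkene.

The cyano member and the bromo member share their alkene: a six-membered ring ketone whose ring double bond joins C8, which carries fluorine and is bonded to the carbonyl carbon, to C9, which carries hydrogen. Beside it on the left-hand side of each reaction stands a nitrile oxide, in which C2 is triply bonded to N4 and N4 is bonded to O6, with a formal positive charge on N4 and a formal negative charge on O6. The right-hand side of each reaction is one molecule with two rings sharing C8-C9: the six-membered ring of the ketone and a new five-membered ring of C2, N4, O6, C9 and C8. The bonds that the right-hand side has and the left-hand side lacks are C2-C8 and O6-C9. No bond between two atoms is gone altogether: C8-C9 drops to a single bond, C2-N4 is double in place of triple, and the formal charges on N4 and O6 are gone. The one group that is changed stands on C2: a cyano group in the cyano member, a bromine atom in the bromo member. C2 is itself an atom whose bonds change. The group sits directly on that atom on each side: on the left at the carbon end of the nitrile oxide, on the right on the ring carbon between N4 and C8.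

Reaction energies are ranked with their signs, the more negative being the lower, and not ranked at 1.0 kcal/mol or less apart; the reaction energies compared are electronic ones, for the gas phase; one definition serves both members: right-hand side less left-hand side, taken between the separate, relaxed molecules of the two sides; the four numbers rest on the structures optimised at B3LYP-D3(BJ)/def2-SVP.

The cyano member has a reaction energy of -27.7 kcal/mol at B3LYP/def2-SVP, the bromo member one of -35.8 kcal/mol, so that the bromo member lies 8.1 kcal/mol lower.

At B3LYP-D3(BJ)/def2-SVP the cyano member shows a reaction energy of -35.2 kcal/mol, the bromo member one of -44.1 kcal/mol: a difference of 8.9 kcal/mol, and the bromo member lies lower.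

The difference, the bromo member's reaction energy less the cyano member's, is itself a reaction energy: that of a formal exchange, the bromo member's reaction run forwards and the cyano member's run backwards.

On going from B3LYP/def2-SVP to B3LYP-D3(BJ)/def2-SVP the reaction energy of the cyano member shifts by -7.5 kcal/mol, the one of the bromo member by -8.3 kcal/mol; the difference between the two changes by 0.8 kcal/mol, from -8.1 kcal/mol to -8.9 kcal/mol.

For 865 pairs from 961 reactions of the class, the median sizes are 7.4 kcal/mol for the shift of a reaction energy and 0.6 kcal/mol for the change of a difference; in eight pairs out of ten the change stays at 1.3 kcal/mol or less; for the 597 pairs that can be ranked at B3LYP/def2-SVP, the ranking at B3LYP-D3(BJ)/def2-SVP is the same in 528, reversed in 8 and too close to call in 61; this pair was itself counted.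

For one more pair from the class, take the difference as it stands at B3LYP/def2-SVP and use that value at B3LYP-D3(BJ)/def2-SVP: eight pairs out of ten stay within 1.3 kcal/mol; of the 597 ranked pairs the ranking survives in 528; single reaction energies are shifted at least twice as much, 7.4 kcal/mol against 0.6 kcal/mol in the median; the counts compare one setting with the other and give no verdict on either level.

The rule, applied to this pair, misses by 0.8 kcal/mol, within the 1.3 kcal/mol allowed; the ranking is the same both times: the bromo member lies lower at B3LYP/def2-SVP and at B3LYP-D3(BJ)/def2-SVP.

How often such an estimate holds was counted on some computed cases of the class; for further cases it may hold less often.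

With the geometries unchanged, a better level, ωB97M-V/def2-TZVP, gives reaction energies of -46.1 kcal/mol for the cyano member and -52.3 kcal/mol for the bromo member.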